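Start with what has to be made and broken, which you can read straight off the drawing: `[CH2:7]=[NH+:2][CH2-:6].C[C:1](C)=[CH:5]C(F)F>>C[C:1]1(C)[CH2:7][NH:2][CH2:6][C@@H:5]1C(F)F`. Two bonds form, C7-C1 and C6-C5. C7-N2 drops to a single bond, and C1-C5 drops to a single bond. No pair of atoms comes apart. The step drawn here, read from left to right, is a 1,3-dipolar cycloaddition of an azomethine ylide to an alkene.

Now take the two partners in turn. In `[CH2:7]=[NH+:2][CH2-:6]` you have a chain of three heavy atoms: C7, then N2 in the middle, then C6. N2 carries the positive formal charge and C6 the negative one, and C7 is joined to N2 by the double bond. In `C[C:1](C)=[CH:5]C(F)F` the double bond runs between C1 and C5. C1 carries two methyl groups; C5 carries one hydrogen and the difluoromethyl group. The drawing tells you which end goes where: C7 is joined to C1, and C6 to C5. Count round the drawn product `C[C:1]1(C)[CH2:7][NH:2][CH2:6][C@@H:5]1C(F)F`: C1, C7, N2, C6 and C5 make a five-membered ring, with the two methyl groups still on C1 and the difluoromethyl group still on C5. The calculation follows the endo path, with difluoromethyl as the reference group.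

Fix the terms now: energies are given in electronic energy at B3LYP-D3(BJ)/def2-SVP in the gas phase, unless something else is named, and a barrier is counted from the complex of the two partners. For the bonds, the bond orders are of Wiberg's kind, in the IAO basis.

Look at the two pairs that must join: C7 with C1, and C6 with C5. At 1% of the stretch of the path in which the bonds change the electronic energy at B3LYP-D3(BJ)/def2-SVP in the gas phase is 2.4 kcal/mol above the complex of the two partners, with C7-C1 at 2.97 Å (bond order 0.06), C6-C5 at 2.91 Å (0.05).

Where does the transition state lie? The transition state lies at 37% of the stretch of the path in which the bonds change. How high is that saddle point? The climb comes out as a barrier of 4.6 kcal/mol in electronic energy above the complex of the two partners at B3LYP-D3(BJ)/def2-SVP in the gas phase. Beside it stands a barrier of 5.2 kcal/mol in electronic energy above the complex of the two partners at ωB97M-V/def2-TZVP//B3LYP-D3(BJ)/def2-SVP in the gas phase.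

How far have the bond changes come at that saddle point? Judged by how far the bond changes have come at the transition state, 22% on average (under 40% early, over 60% late), the transition state is early; the per cent of the stretch says where it lies on the way, which is another measure. Which of the new bonds, C7-C1 or C6-C5, has come further there? C7-C1 and C6-C5 are about equally far along at the transition state. And along the path, do they change one after the other or side by side? Along the path C7-C1 and C6-C5 change together. The path runs in one stage.

Turn once more to C7 with C1, and C6 with C5. At 49% of the stretch of the path in which the bonds change the electronic energy at B3LYP-D3(BJ)/def2-SVP in the gas phase is 3.2 kcal/mol above the complex of the two partners, with C7-C1 at 2.35 Å (bond order 0.37), C6-C5 at 2.36 Å (0.35). At 49% of that stretch the path is not yet at its end: the energy there lies 59.6 kcal/mol above the minimum at the product end of the path. The calculation gives a reaction energy in electronic energy between the minima at the two ends of the path at B3LYP-D3(BJ)/def2-SVP in the gas phase that comes to -56.4 kcal/mol. For steps of this kind the more reliable ωB97M-V/def2-TZVP puts the reaction energy about 9 kcal/mol lower than B3LYP-D3(BJ)/def2-SVP does, which would make it about -65 kcal/mol for this step.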